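`Nc1c[cH:6][n:2][nH]1`

Question: how does the hydrogen H6 of `Nc1c[cH:6][n:2][nH]1` travel from C6 to N2, where on the way does the transition state lie, and how high is the barrier?

Start with the structures as drawn. The reactant is a ring of five atoms with two neighbouring nitrogens. One of them already carries a hydrogen; the other, N2, carries none and is bonded directly to C6. C6 bears H6 and has a ring carbon as its other neighbour. The amino group sits across the ring, on the carbon next to the nitrogen that carries a hydrogen, and so on neither reacting atom. With labels the step is written `Nc1c[cH:6][n:2][nH]1>>N[c+]1c[c-:6][nH:2][nH]1`. The C6-H6 bond breaks. The N2-H6 bond forms. In the product `N[c+]1c[c-:6][nH:2][nH]1` both ring nitrogens carry a hydrogen, C6 is drawn with a negative formal charge, and the carbon bearing the amino group is drawn with a positive one. The reacting atoms C6, N2 and H6 form a ring of three atoms at the transition state.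

What would one expect from these drawings alone? The forecaster reasoned that a hydrogen crossing between two adjacent ring atoms passes a geometry in which neither of its bonds is strong, so the barrier should be very high. It reasoned that the amino group would temper this cost slightly. The forecaster judged that the product should lie well above the reactant, so the transition state should be late. The forecaster thought that the bond to carbon would have to lengthen considerably before nitrogen could gain real bonding to the hydrogen, so that the breaking bond would change before the forming one. The forecaster argued that only one light atom moves and that no geometry in between could hold it, so the path should run in one stage.

Now follow the path. Two conventions are needed for this: the level is B3LYP-D3(BJ)/def2-SVP in the gas phase and the energies are given in electronic energy, unless something else is named; a barrier is counted from the minimum at the reactant end of the path; and the bond orders are of Wiberg's kind, in the IAO basis.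

The place to look is the hydrogen between its two partners. The calculation gives a point near the middle of the bond changes: 49% into the stretch of the path in which the bonds change, the electronic energy at B3LYP-D3(BJ)/def2-SVP in the gas phase stands at 77.8 kcal/mol above the minimum at the reactant end of the path; N2-H6 is 1.25 Å long (bond order 0.42), C6-H6 is 1.32 Å long (0.46). Where does the top come? By the calculation, the transition state comes at 53% of the stretch of the path in which the bonds change. On its position, the blind forecast that the transition state would be late does not hold: judged by how far the bond changes have come, the transition state is central.

Next, look at what remains between carbon and hydrogen close to the product end. There the calculation finds this: 92% into the stretch of the path in which the bonds change, the electronic energy at B3LYP-D3(BJ)/def2-SVP in the gas phase stands at 64.9 kcal/mol above the minimum at the reactant end of the path; N2-H6 is 1.05 Å long (bond order 0.81), C6-H6 is 1.68 Å long (0.07).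

On the sequence of the two bonds, the blind forecast that C6-H6 would change before N2-H6 along the path stays open: the calculation does not settle it. On the form of the path, the forecast that the path would run in one stage holds: the path has a single stage.

The height remains. The calculation gives a 78.1 kcal/mol barrier in electronic energy above the minimum at the reactant end of the path at B3LYP-D3(BJ)/def2-SVP in the gas phase. A second calculation on the same geometries gives a 76.1 kcal/mol barrier in electronic energy above the minimum at the reactant end of the path at ωB97M-V/def2-TZVP//B3LYP-D3(BJ)/def2-SVP in the gas phase. On the height, the blind forecast of 68.0 kcal/mol for the barrier in electronic energy above the minimum at the reactant end of the path at B3LYP-D3(BJ)/def2-SVP in the gas phase came out 10.1 kcal/mol too low.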